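`C[C:7]1=[C:5](C2CCCC2)[O:9][C:8](=[O:3])[C:1]1=[O:10]`

Two bonds have to be broken in this step, O9-C8 and C8-C1, and both of them end at C8, as the reaction drawn with its atom labels shows: `C[C:7]1=[C:5](C2CCCC2)[O:9][C:8](=[O:3])[C:1]1=[O:10]>>C[C:7]([C:5](C1CCCC1)=[O:9])=[C:1]=[O:10].[C-:8]#[O+:3]`. The reactant, `CC1=C(C2CCCC2)OC(=O)C1=O`, is a five-membered ring of one oxygen atom and four carbon atoms. The products are two separate molecules, `CC(=C=O)C(=O)C1CCCC1` and `[C-]#[O+]`. As drawn, from left to right, this step is a loss of carbon monoxide from a furan-2,3-dione to an alpha-oxoketene.

Going round the ring of the reactant, O9 is bonded to C8, C8 to C1, C1 to C7, C7 to C5, and C5 to O9. C8 carries O3 as a carbonyl group and C1 carries O10 as a second carbonyl group, so the two carbonyl carbons are direct neighbours in the ring. C7 and C5 are joined by the ring's carbon-carbon double bond. The substituents stand on that double bond: C7 bears a methyl group, and C5 bears a cyclopentyl group, attached through one of its own ring carbons. C8 and C1 carry nothing beyond their oxygen atoms and their ring neighbours, and O9 links C5 to C8.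

Now the changes, atom by atom. O9-C8 breaks and C8-C1 breaks, and this takes C8 out of the ring with O3 still attached. C8-O3 rises to a triple bond, the bond of carbon monoxide. The three ring bonds that remain stay in the open chain, each with a new drawn order. O9-C5 rises to a double bond, which makes C5 a carbonyl carbon that still bears the cyclopentyl group. C7-C5 drops to a single bond. C1-C7 rises to a double bond, so C7, C1 and O10 form the cumulated unit of the ketene. C1-O10 is drawn as a double bond on both sides of the arrow. C7 keeps its methyl group, and in the product it is bonded to that group, to C5 and to C1.

A bond's progress is the share made of its change in Wiberg bond order from end to end of the path; the energies, electronic, in the gas phase, at B3LYP-D3(BJ)/def2-SVP, count from the minimum at the reactant end of the path. 32.2 kcal/mol up to the saddle point, +21.3 kcal/mol from end to end of the path. The saddle point in numbers: O9-C8 2.11 Å (bond order 0.22) and C8-C1 2.14 Å (bond order 0.31). The 158 steps of its class, computed alike, have a median of 69% for how far the two breaking bonds have come at the saddle point, and eight of ten lie between 65% and 74%; here it is 71% on the mean: this step lies inside that span. Cut in two at their median reaction energy, +18.8 kcal/mol, these steps part so: the less uphill half has its saddle points at a median of 67%, the other half at 72%: in this class the bonds have come less far at the saddle points of the less uphill steps; this step is of the more uphill half. Its class beside two others computed alike, in the order of their median reaction energies; each gives that median and the median of how far the bonds have come at the saddle points: 158 steps of the kind a 1,3-dipolar cycloaddition of an azimine to an alkyne: -51.5 kcal/mol, 30%; 66 steps of the kind a transfer of two hydrogens from formic acid to a carbonyl group, drawn as one step: -17.7 kcal/mol, 42%; this step's own class, 158 steps: +18.8 kcal/mol, 69%. Over the steps of this step's class the bond in O9-C8's place is the further along at the saddle point in 78 of every 100, the one in C8-C1's place in 0; in 22 the two are level or no call can be made; for this step no call can be made.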